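What sits on the atoms that will react? Look at the step as drawn: `C=C/[CH:7]=[N+:1](/C)[O-:9].c1cc([C:2]#[CH:4])co1>>C=C[C@H:7]1[N:1](C)[O:9][CH:4]=[C:2]1c1ccoc1`. On the left, C7 carries a vinyl group and one hydrogen and is double-bonded to N1. N1 carries a methyl group and O9, with the positive charge on N1 and the negative charge on O9. In the second molecule, C2 carries a furan ring, and its triple-bond partner C4 carries only a hydrogen.

What has to happen? Two new bonds form, C7-C2 and O9-C4. C7-N1 drops to a single bond, and C2-C4, a triple bond on the left, is a double bond on the right. The product contains a five-membered ring of C7, N1, O9, C4 and C2, with the vinyl group on C7 and the furan ring on C2.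

The step drawn here, read from left to right, is a 1,3-dipolar cycloaddition of a nitrone to an alkyne.

The saddle point, where the reacting atoms form a ring of five atoms, and the minima on both sides were optimised at B3LYP-D3(BJ)/def2-SVP. Every other level you meet here is a single-point energy on those optimised structures. Two questions are open. How high is the barrier at each level? And how far does each value stand from that of the geometry's own level?

Unless the sentence names something else, read every energy as electronic energy at B3LYP-D3(BJ)/def2-SVP in the gas phase and every barrier as measured from the separated molecules. How high is the climb from the two molecules? The calculation gives a barrier of 10.4 kcal/mol at B3LYP-D3(BJ)/def2-SVP in the gas phase, in electronic energy, above the separated molecules. Keep the functional and take a new basis set, and you meet a barrier of 9.6 kcal/mol at B3LYP-D3(BJ)/6-31G(d)//B3LYP-D3(BJ)/def2-SVP in the gas phase, in electronic energy, above the separated molecules. A third basis set brings a barrier of 15.4 kcal/mol at B3LYP-D3(BJ)/def2-TZVP//B3LYP-D3(BJ)/def2-SVP in the gas phase, in electronic energy, above the separated molecules. Now take a new functional: here you find a barrier of 11.5 kcal/mol at M06-2X/6-31G(d)//B3LYP-D3(BJ)/def2-SVP in the gas phase, in electronic energy, above the separated molecules. The next one on your way carries a barrier of 8.8 kcal/mol at PBE0-D3(BJ)/def2-SVP//B3LYP-D3(BJ)/def2-SVP in the gas phase, in electronic energy, above the separated molecules. Your final stop offers a barrier of 16.3 kcal/mol at ωB97X-D/6-311+G(d,p)//B3LYP-D3(BJ)/def2-SVP in the gas phase, in electronic energy, above the separated molecules.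

And the product side? Walk the same route. You begin with a -43.5 kcal/mol reaction energy at B3LYP-D3(BJ)/def2-SVP in the gas phase, in electronic energy, between the separate, relaxed molecules of the two sides and a -45.2 kcal/mol reaction energy at B3LYP-D3(BJ)/6-31G(d)//B3LYP-D3(BJ)/def2-SVP in the gas phase, in electronic energy, between the separate, relaxed molecules of the two sides. Then come a -36.1 kcal/mol reaction energy at B3LYP-D3(BJ)/def2-TZVP//B3LYP-D3(BJ)/def2-SVP in the gas phase, in electronic energy, between the separate, relaxed molecules of the two sides and a -50.0 kcal/mol reaction energy at M06-2X/6-31G(d)//B3LYP-D3(BJ)/def2-SVP in the gas phase, in electronic energy, between the separate, relaxed molecules of the two sides. The route ends with a -50.8 kcal/mol reaction energy at PBE0-D3(BJ)/def2-SVP//B3LYP-D3(BJ)/def2-SVP in the gas phase, in electronic energy, between the separate, relaxed molecules of the two sides and a -43.6 kcal/mol reaction energy at ωB97X-D/6-311+G(d,p)//B3LYP-D3(BJ)/def2-SVP in the gas phase, in electronic energy, between the separate, relaxed molecules of the two sides.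

Now hold each barrier against the geometry's own level, in the order you just walked. Take the second basis set: in electronic energy in the gas phase, the change from B3LYP-D3(BJ)/def2-SVP to B3LYP-D3(BJ)/6-31G(d)//B3LYP-D3(BJ)/def2-SVP moves the barrier, counted from the separated molecules, by 0.8 kcal/mol: the two values count as about the same. For the third basis set, in electronic energy in the gas phase, the change from B3LYP-D3(BJ)/def2-SVP to B3LYP-D3(BJ)/def2-TZVP//B3LYP-D3(BJ)/def2-SVP raises the barrier, counted from the separated molecules, by 5.0 kcal/mol. Turn to the new functionals: in electronic energy in the gas phase, the change from B3LYP-D3(BJ)/def2-SVP to M06-2X/6-31G(d)//B3LYP-D3(BJ)/def2-SVP raises the barrier, counted from the separated molecules, by 1.1 kcal/mol. At the next stop, in electronic energy in the gas phase, the change from B3LYP-D3(BJ)/def2-SVP to PBE0-D3(BJ)/def2-SVP//B3LYP-D3(BJ)/def2-SVP lowers the barrier, counted from the separated molecules, by 1.6 kcal/mol. And at the final stop, in electronic energy in the gas phase, the change from B3LYP-D3(BJ)/def2-SVP to ωB97X-D/6-311+G(d,p)//B3LYP-D3(BJ)/def2-SVP raises the barrier, counted from the separated molecules, by 5.9 kcal/mol.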